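A: Start with the methoxy member as drawn: `COc1ccc2[c:9]([C:2](=[O:4])[O-:6])[n:10][o:8][c:5]2c1>>COc1ccc([C:9]#[N:10])[c:5]([O-:8])c1.[C:2](=[O:4])=[O:6]`. The reactant has a five-membered ring fused to a benzo ring. The carboxylate carbon C2 sits on C9, C9 is bonded to N10, N10 to O8, and O8 to the benzo ring carbon C5.

B: What has to happen to those atoms?

A: C2-C9 breaks and N10-O8 breaks. C2 leaves with its two oxygens as carbon dioxide, C9 and N10 end up in a cyano group, and O8 ends up as an anionic oxygen on C5.

B: And the one change between the two reactions?

A: A tert-butyl group takes the place of the methoxy group, giving `CC(C)(C)c1ccc2c(C(=O)[O-])noc2c1`.

B: Where does that group stand relative to the reacting atoms?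

A: On a benzo ring carbon that gains and loses no bond. That carbon is meta to C5 and para to the ring carbon that carries C9. No reacting atom carries the group, and none is a direct neighbour of its ring carbon.

B: What would one expect from the structures alone?

A: The forecaster pictured negative charge moving from the departing carboxylate onto O8. It reasoned that anything stabilizing that charge would lower the barrier. The forecaster reasoned that a methoxy group meta to C5 could act only by inductive withdrawal. It thought that a tert-butyl group would offer no such stabilization. The forecaster expected the methoxy member to have the lower barrier, and it guessed a figure for the gap. Unless something else is named, an energy here is an electronic energy at ωB97M-V/def2-TZVP on geometries from B3LYP-D3(BJ)/ma-def2-SVP (with p functions on hydrogen) in a conductor-like polarizable continuum model of acetonitrile, and a barrier is counted from the minimum at the reactant end of the path; the geometries were optimised in that medium too. The blind forecast that the methoxy member would have the lower barrier holds: the barrier in electronic energy above the minimum at the reactant end of the path at ωB97M-V/def2-TZVP//B3LYP-D3(BJ)/ma-def2-SVP (with p functions on hydrogen) in a conductor-like polarizable continuum model of acetonitrile for the tert-butyl member, 28.9 kcal/mol, is higher than that for the methoxy member, 27.7 kcal/mol. On the size of the difference, the blind forecast of 1.3 kcal/mol for the gap by which the methoxy member would lie below the other, both barriers taken in electronic energy above the minimum at the reactant end of the path at ωB97M-V/def2-TZVP//B3LYP-D3(BJ)/ma-def2-SVP (with p functions on hydrogen) in a conductor-like polarizable continuum model of acetonitrile, came out 0.1 kcal/mol too large, which counts as a hit.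

B: State the difference plainly, from one member to the other.

A: The barrier in electronic energy above the minimum at the reactant end of the path at ωB97M-V/def2-TZVP//B3LYP-D3(BJ)/ma-def2-SVP (with p functions on hydrogen) in a conductor-like polarizable continuum model of acetonitrile of the methoxy member lies 1.2 kcal/mol below that of the tert-butyl member.

B: Then to the transition states, one bond at a time. The group is meta to C5, and O8 is bonded to C5. The bonds to ask about are N10-O8 and C2-C9. How do they stand in the methoxy member?

A: The bond orders are of Wiberg's kind, in the IAO basis and the charges are IAO charges, at B3LYP-D3(BJ)/ma-def2-SVP (with p functions on hydrogen). N10-O8 is further along than C2-C9 at the transition state of the methoxy member.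

B: And with the tert-butyl group in place?

A: N10-O8 is further along than C2-C9 at the transition state of the tert-butyl member.

B: Where do the two saddle points sit on their paths?

A: The transition state is central in both members.

B: What about the charges around the breaking bonds, and how evenly those bonds change?

A: The two members are about the same in the mean share of their change in bond order that the two breaking bonds have made, the charge on C2, the charge on C9, the charge on N10, the charge on O8 and the synchronicity, all at the transition state.

B: Where does the step end?

A: The methoxy member ends at `COc1ccc(C#N)c([O-])c1` and `O=C=O`, and the tert-butyl member ends at `CC(C)(C)c1ccc(C#N)c([O-])c1` and carbon dioxide. The reaction energy in electronic energy between the minima at the two ends of the path at ωB97M-V/def2-TZVP//B3LYP-D3(BJ)/ma-def2-SVP (with p functions on hydrogen) in a conductor-like polarizable continuum model of acetonitrile for the methoxy member, -26.6 kcal/mol, is lower than that for the tert-butyl member, -23.8 kcal/mol.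

B: And how do the two barriers stand on the method used for the geometries?

A: The methoxy member has a 20.3 kcal/mol barrier in electronic energy above the minimum at the reactant end of the path at B3LYP-D3(BJ)/ma-def2-SVP (with p functions on hydrogen) in a conductor-like polarizable continuum model of acetonitrile for the methoxy member. The tert-butyl member has a 21.3 kcal/mol barrier in electronic energy above the minimum at the reactant end of the path at B3LYP-D3(BJ)/ma-def2-SVP (with p functions on hydrogen) in a conductor-like polarizable continuum model of acetonitrile for the tert-butyl member.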